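`FC(F)(F)[C:9]#[N+:2][S-:3].CN(c1ccccc1)[C:5]#[N:4]>>CN(c1ccccc1)[c:5]1[s:3][n:2][c:9](C(F)(F)F)[n:4]1`

`FC(F)(F)[C:9]#[N+:2][S-:3].CCN(C)[C:5]#[N:4]>>CCN(C)[c:5]1[s:3][n:2][c:9](C(F)(F)F)[n:4]1`

Taken from left to right as drawn, the one reaction is a 1,3-dipolar cycloaddition of a nitrile sulfide to a cyano group and so is the other.

Both reactions start from the same nitrile sulfide. In that molecule a trifluoromethyl group sits on C9, C9 is triple-bonded to N2, and N2 carries S3, with a positive charge drawn on N2 and a negative charge on S3. The second molecule on the left-hand side differs between the members. In the phenyl member it is a cyano group, C5 triple-bonded to N4, on a nitrogen that bears a methyl group and a phenyl group. In the ethyl member the cyano group stands on a nitrogen that bears a methyl group and an ethyl group.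

The right-hand side of each reaction is one molecule with a five-membered ring, made of one sulfur, two nitrogen and two carbon atoms. In ring order the atoms are S3, N2, C9, N4 and C5, and C5 closes back onto S3. The new bonds are C9-N4 and S3-C5, the same pair in both members. The two triple bonds of the left-hand side are gone from the drawing: C9 and N2 are now ring neighbours, and so are N4 and C5.

The one group that is changed is phenyl in the one member and ethyl in the other. On both sides of each reaction it sits on the nitrogen bonded to C5, so one atom stands between the group and C5.

Either member's reaction energy is a difference between the separate, relaxed molecules of the two sides: right-hand side less left-hand side; the four numbers rest on the structures optimised at B3LYP-D3(BJ)/def2-SVP, on which the harmonic frequencies are computed at the same level; two reaction energies within 1.0 kcal/mol of each other are too close to call; otherwise the more negative one is named as the lower; the reaction energies compared come from the single level B3LYP-D3(BJ)/def2-SVP, for the gas phase; the conditions behind a free energy are an ideal gas at 1 atm for each molecule, and 298.15 K; a product that is one molecule has less free motion than the two reactants had, and only the free energy counts that loss of entropy.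

In electronic energy the reaction energy of the phenyl member is -67.2 kcal/mol and that of the ethyl member -70.3 kcal/mol: a difference of 3.1 kcal/mol, and the ethyl member lies lower.

The phenyl member's reaction energy in free energy amounts to -49.7 kcal/mol, the ethyl member's to -52.3 kcal/mol, so that the ethyl member lies 2.6 kcal/mol lower.

Subtracting the phenyl member's reaction energy from the ethyl member's gives the energy of a formal exchange: the ethyl member's reaction forwards, the phenyl member's backwards.

The phenyl member's reaction energy shifts by +17.5 kcal/mol between electronic energy and free energy; the ethyl member's shifts by +18.0 kcal/mol; the difference between the two changes by 0.5 kcal/mol, from -3.1 kcal/mol to -2.6 kcal/mol.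

The count for this class covers 40 pairs built from 30 reactions: a reaction energy shifts by 16.8 kcal/mol in the median, a difference by 0.5 kcal/mol (sizes only); eight in ten differences change by 0.7 kcal/mol at most; ranking is possible in electronic energy for 32 pairs: in free energy the ranking comes out the same in 29, opposite in none, too close to call in 3; that count includes this pair.

For a pair of the class that was not counted, the difference in electronic energy serves as the estimate in free energy, to within 0.7 kcal/mol eight times out of ten; in 29 of the 32 ranked pairs the lower member stays the same; one reaction energy alone shifts by 16.8 kcal/mol in the median, at least double the 0.5 kcal/mol of a difference; the 0.7 kcal/mol reflects how the differences scatter, not how accurate the harmonic treatment is.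

This pair's own difference changes by 0.5 kcal/mol between the two settings, within the rule's 0.7 kcal/mol; the ethyl member stays the lower member, in electronic energy and in free energy.

How often such an estimate holds was counted on some computed cases of the class; for further cases it may hold less often.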